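I start at the reactant end of the path, with the reaction as drawn: `FC(F)(F)c1cc[nH:9]c(=[S:7])c1.[OH2:5]>>FC(F)(F)c1cc[n:9]c([SH:7])c1.[OH2:5]`. I take the left side first. `FC(F)(F)c1cc[nH:9]c(=[S:7])c1` is a six-membered ring with one nitrogen, N9. N9 carries H9. The ring carbon next to N9 carries S7 through a double bond. A trifluoromethyl group stands on another ring carbon, and none of its bonds is on my list. The partner is `[OH2:5]`, with O5 labelled; I call one of its hydrogens H5. I read the right side next. In `FC(F)(F)c1cc[n:9]c([SH:7])c1`, N9 carries no hydrogen and S7 carries the former H5. The other product is `[OH2:5]`, and its O5 holds the former H9.

The step drawn here, read from left to right, is a tautomerisation by a 1,3-proton shift over one relay molecule.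

I list what must change. H9-N9 breaks. O5-H5 breaks. H9-O5 forms. S7-H5 forms. So two bonds break and two form. O5 gives away H5 and takes H9. The oxygen has two hydrogens on each side of the arrow. I commit to that bookkeeping and move on.

The drawing leaves the heights open, and the sequence too. What scale do I use for energies? Unless something else is named, an energy here is an electronic energy at B3LYP-D3(BJ)/ma-def2-SVP (with p functions on hydrogen) in a conductor-like polarizable continuum model of water, and a barrier is counted from the complex of the two partners; the geometries were optimised in that medium too. What do I mean by a bond order? Charges are IAO charges and bond orders are Wiberg bond orders in the IAO basis.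

I watch H9 and H5 now. I keep four labels in view: H9-O5, S7-H5, H9-N9 and O5-H5. In the calculation, 7% of the way along the stretch of the path in which the bonds change the electronic energy at B3LYP-D3(BJ)/ma-def2-SVP (with p functions on hydrogen) in a conductor-like polarizable continuum model of water lies 1.8 kcal/mol above the complex of the two partners; H9-O5 measures 1.67 Å (bond order 0.13), S7-H5 measures 2.08 Å (0.16), H9-N9 measures 1.05 Å (0.75), O5-H5 measures 0.99 Å (0.73).

Where does the transition state lie? The transition state is reached at 51% of the stretch of the path in which the bonds change. How high is it? The calculation finds a barrier of 17.1 kcal/mol above the complex of the two partners, in electronic energy at B3LYP-D3(BJ)/ma-def2-SVP (with p functions on hydrogen) in a conductor-like polarizable continuum model of water. Right beside it stands a barrier of 17.8 kcal/mol above the complex of the two partners, in electronic energy at ωB97M-V/def2-TZVP//B3LYP-D3(BJ)/ma-def2-SVP (with p functions on hydrogen) in a conductor-like polarizable continuum model of water.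

How far have the four bonds come at that point? The four forming and breaking bonds have made 63% of their change in bond order at the transition state, on average: by that measure (under 40% early, over 60% late) it is late; where it lies on the way, in per cent of the stretch, is another measure.

Do the bonds change together or one after the other? Along the path H9-O5 and H9-N9 change together. Where do those two reach the midpoint of their change? H9-O5 reaches half of its change at 39% of the stretch of the path in which the bonds change, and H9-N9 reaches half of its change at 39% of that stretch. And the two bonds at H5? S7-H5 reaches half of its change at 52% of that stretch, and O5-H5 reaches half of its change at 52% of that stretch.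

I go on past the transition state. H5 is the atom to look at now, with S7-H5 and O5-H5. Next, 74% of the way along the stretch of the path in which the bonds change the electronic energy at B3LYP-D3(BJ)/ma-def2-SVP (with p functions on hydrogen) in a conductor-like polarizable continuum model of water lies 12.7 kcal/mol above the complex of the two partners; H9-O5 measures 1.01 Å (bond order 0.69), S7-H5 measures 1.39 Å (0.82), H9-N9 measures 1.66 Å (0.18), O5-H5 measures 1.61 Å (0.15). The point at 74% of that stretch is not the path's end: its energy stands 3.3 kcal/mol above the minimum at the product end of the path. Then comes a reaction energy of 9.4 kcal/mol between the minima at the two ends of the path, in electronic energy at B3LYP-D3(BJ)/ma-def2-SVP (with p functions on hydrogen) in a conductor-like polarizable continuum model of water.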